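Which bonds change in the step `CC1=N[NH:8][CH2:3][C:7](C)=C1>>[H]/[C-:3]=[NH+:8]/N=C(C)\C=[CH:7]\C`, how far is its barrier corrected, and what margin belongs to a further step of its class? The bonds to be made and broken are these: C7-H3 forms, while C3-H3 and C3-C7 break. In this step a carbon-hydrogen bond forms, a carbon-carbon bond breaks, a carbon-hydrogen bond breaks and a carbon-nitrogen single bond becomes a double bond; the steps of its class, steps that start from one molecule, taken from two public data sets and computed anew, all share this pattern of bonds between the same elements. For the class it counts which bonds change and which of them share an atom, nothing else in the molecule; no member has more than 10 non-hydrogen atoms. The reactant is a six-membered ring of four carbons and two adjacent nitrogens. N8 is one of the nitrogens; it carries one hydrogen and is bonded to the other ring nitrogen and to C3. C3 is the ring's methylene carbon, carrying H3 and one further hydrogen, with its two remaining bonds to N8 and C7. C7 carries a methyl group and stands in a double bond to a ring carbon with one hydrogen. That carbon is joined to the fourth ring carbon, which carries the second methyl group and a double bond to the other ring nitrogen. C3, H3 and C7 are the three atoms of the ring at the saddle point, and N8 lies outside that ring. C3-C7 is lost, so the six-membered ring opens and the product is a chain with C3 at one end. C3 bears one hydrogen and a formal negative charge, and C3-N8 rises to a double bond. N8 bears its hydrogen and a formal positive charge. C7 bears the former H3 beside its methyl group. In this class one molecule passes through the saddle point; level, geometries and harmonic frequencies: B3LYP-D3(BJ)/def2-SVP; an ideal gas, 298.15 K, 1 atm; barriers count from the minimum at the reactant end of the path. Zero-point energy, thermal enthalpy and entropy all change on the way up; the first two changes, and minus the temperature times the third, make the electronic barrier a free energy of activation. This step's barrier goes from 84.0 kcal/mol in electronic energy to 78.4 kcal/mol in free energy: by -5.6 kcal/mol. A lone molecule gives up neither its translation nor much of its rotation on the way up, so the entropy term stays small: -1.2 kcal/mol. -5.5 kcal/mol is the median correction over 89 of the class's steps, and -6.4 kcal/mol to -4.3 kcal/mol holds four in five of them; the step told here lies inside that range. An estimate for a further step of the class: its electronic barrier with 5.5 kcal/mol taken off, give or take 1.2 kcal/mol; at least four counted steps in five bear that out. Applied here the rule yields 78.5 kcal/mol, the calculation 78.4 kcal/mol; that leaves 0.1 kcal/mol, which is inside the margin.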